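`COC(=O)[C@:3]12C[C@@H](c3nccs3)[C@H:6]([CH:8]=[CH:9]1)[O:4][C:2]2=O`

We start with what is drawn. C3 is a quaternary carbon: it carries the methyl ester group, a ring methylene, C9 and the carbonyl carbon C2. C6 carries O4 and C8, and its other ring neighbour holds the thiazolyl group. C8 and C9 share a double bond. The lactone bridge runs from C3 through C2 and O4 to C6.

On the board we write the step as `COC(=O)[C@:3]12C[C@@H](c3nccs3)[C@H:6]([CH:8]=[CH:9]1)[O:4][C:2]2=O>>COC(=O)[C:3]1=[CH:9][CH:8]=[CH:6][C@H](c2nccs2)C1.O=[C:2]=[O:4]`. The step drawn here, read from left to right, is a retro-Diels-Alder loss of carbon dioxide from the bicyclic adduct of a 2-pyrone and an alkene.

Two bonds break, C3-C2 and C6-O4. C3-C9 and C8-C6 each rise to a double bond, C9-C8 drops to a single bond, and O4-C2 rises to a double bond in the carbon dioxide.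

From these structures alone, the forecaster reasoned that both bonds would go in one smooth stage through a single saddle. It thought C6-O4 was the weaker bond and expected it to stretch ahead of C3-C2. The forecaster argued that C6 would gain allylic delocalization with C8 and C9 as soon as C6-O4 stretched. It reasoned that a carbon-carbon bond between two substituted carbons would give way more reluctantly. The forecaster reasoned that both bonds would need to stretch substantially before the new conjugation paid off, so it expected a transition state near the middle of the path. It also expected a barrier like those of other thermal extrusions of carbon dioxide from bridged lactones.

Now we walk the path. The level is B3LYP-D3(BJ)/def2-SVP in the gas phase and the energies are given in electronic energy, unless something else is named; a barrier is counted from the minimum at the reactant end of the path. By bond order is meant the Wiberg bond order in the IAO basis, by charge the IAO charge.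

Watching C3-C2 and C6-O4, we find that 50% into the stretch of the path in which the bonds change, the electronic energy at B3LYP-D3(BJ)/def2-SVP in the gas phase stands at 30.2 kcal/mol above the minimum at the reactant end of the path; C3-C2 is 1.85 Å long (bond order 0.54), C6-O4 is 2.08 Å long (0.32).

Where does the transition state lie? The transition state lies at 51% of the stretch of the path in which the bonds change. The blind forecast that the transition state would be central holds: judged by how far the bond changes have come at the transition state, 55% on average (under 40% early, over 60% late), the transition state is central; the per cent of the stretch says where it lies on the way, which is another measure.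

Do C3-C2 and C6-O4 change together or one after the other? The blind forecast that C6-O4 would change before C3-C2 along the path holds: along the path C6-O4 changes before C3-C2.

How many stages does the path take? The forecast that the path would run in one stage holds: along the path the bonds change in one stage.

How high is the saddle? The calculation gives a barrier of 37.4 kcal/mol in electronic energy above the minimum at the reactant end of the path at ωB97M-V/def2-TZVP//B3LYP-D3(BJ)/def2-SVP in the gas phase. The path's own profile carries a barrier of 30.3 kcal/mol in electronic energy above the minimum at the reactant end of the path at B3LYP-D3(BJ)/def2-SVP in the gas phase. The blind forecast of 28.0 kcal/mol for the barrier in electronic energy above the minimum at the reactant end of the path at B3LYP-D3(BJ)/def2-SVP in the gas phase came out 2.3 kcal/mol too low.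

We then return to C3-C2 and C6-O4, where 75% into the stretch of the path in which the bonds change, the electronic energy at B3LYP-D3(BJ)/def2-SVP in the gas phase stands at 21.8 kcal/mol above the minimum at the reactant end of the path; C3-C2 is 2.14 Å long (bond order 0.21), C6-O4 is 2.25 Å long (0.09).

At 75% of that stretch the path is not yet at its end: the energy there lies 39.3 kcal/mol above the minimum at the product end of the path. The calculation finds a reaction energy in electronic energy between the minima at the two ends of the path at B3LYP-D3(BJ)/def2-SVP in the gas phase that comes to -17.5 kcal/mol.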